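Which groups sit on the reacting atoms in `C[C:6](=[C:1](C)C)[NH:8][C:4](=O)O>>[H]/[N:8]=[C:6](/C)[C:1](C)(C)[C:4](=O)O`? On the left, C1 carries two methyl groups and C6 carries one methyl group, and a double bond joins these two carbons. C6 also bears the nitrogen N8, which holds one hydrogen and the carboxyl carbon C4. C4 carries a carbonyl oxygen and a hydroxyl group. What changes in this step is this: a carbon-carbon bond forms, a carbon-nitrogen bond breaks, a carbon-nitrogen single bond becomes a double bond and a carbon-carbon double bond becomes a single bond; the class of this step holds steps that start from one molecule, taken from two public data sets and computed anew, that share one pattern of such changes with it. Membership goes by the changing bonds and by which of them share an atom, not by what else the molecule bears; the largest member has 10 non-hydrogen atoms.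

What is the starting molecule? N8 belongs to two units at once: an enamine through C6 and a carbamic acid through C4. Neither alkene carbon bears a hydrogen, and no atom in the drawing has a formal charge.

Where does the carboxyl carbon end up? N8-C4 breaks and C4-C1 forms. The carboxyl group leaves nitrogen and sits on carbon, at the far end of the chain N8, C6, C1.

What happens to the double bond? N8-C6 rises to a double bond, and C6-C1 drops to a single bond. At the saddle point, C1, C6, N8 and C4 form a ring of four atoms.

What is new in the product? It is an imine with its hydrogen on N8, and C1 is now a quaternary carbon bearing the carboxylic acid.

The two barriers are taken from the minimum at the reactant end of the path; one level serves throughout, B3LYP-D3(BJ)/def2-SVP, for geometries and harmonic frequencies too; free energies are for an ideal gas at 1 atm, 298.15 K; in this class one molecule passes through the saddle point. To the electronic barrier are added the changes in zero-point energy and thermal enthalpy and the entropy term, which is minus the temperature times the change in entropy. A correction of -0.8 kcal/mol leads from this step's barrier of 85.4 kcal/mol in electronic energy to 84.6 kcal/mol in free energy. Among 194 steps of this class the correction runs from -3.4 kcal/mol to -0.6 kcal/mol in four cases of five, with -1.7 kcal/mol as its median; the step told here lies inside that range. To estimate a further step of this class, take 1.7 kcal/mol off its electronic barrier and expect to be within 1.7 kcal/mol, as for at least four in five counted steps. Here: 85.4 kcal/mol less 1.7 kcal/mol leaves 83.7 kcal/mol, against 84.6 kcal/mol computed: 0.9 kcal/mol apart, inside the margin.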